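What happens when this ketene meets acetaldehyde, and how high is the barrier to it?

Let us start with the drawing: `CC[C:1](=[C:9]=[O:4])[C:6](C)=[O:10].C[CH:8]=[O:5]>>CC[C:1]1=[C:6](C)[O:10][C@@H:8](C)[O:5][C:9]1=[O:4]`

The step drawn here, read from left to right, is a [4+2] cycloaddition of an alpha-oxoketene with a carbonyl compound to a 1,3-dioxin-4-one.

Look at what sits on the reacting atoms of the ketene. C1 carries an ethyl group and is double-bonded to C9, and C9 is double-bonded in turn to O4, which puts C9 in the middle of the ketene unit. The third neighbour of C1 is C6, the carbon of an acetyl group: C6 bears a methyl group and a double bond to O10. O10, C6, C1 and C9 are therefore linked in a chain of four atoms, with double bonds at O10-C6 and C1-C9 and a single bond between C6 and C1. In acetaldehyde, C8 bears a methyl group and one hydrogen and is double-bonded to O5. C8 and O5 are the two atoms that this molecule brings.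

Now the changes. The ends of the chain are O10 and C9. O10-C8 forms, a new bond from the acetyl oxygen to the aldehyde carbon. C9-O5 forms, a new bond from the central ketene carbon to the aldehyde oxygen. Two bonds form, and none breaks as drawn. O10-C6 drops to a single bond, and so does C8-O5. C1-C9 drops to a single bond as well. C6-C1 rises to a double bond.

What is new in `CC[C:1]1=[C:6](C)[O:10][C@@H:8](C)[O:5][C:9]1=[O:4]` is a six-membered ring of C1, C6, O10, C8, O5 and C9. C8 now bears its methyl group, its hydrogen and two ring oxygens, and it is a stereocentre as drawn. C9 bears O4 as a carbonyl oxygen.

Counted from the separated molecules; in this class two molecules meet at the saddle point; all at B3LYP-D3(BJ)/def2-SVP, geometries and harmonic frequencies too, as ideal gases at 298.15 K and 1 atm each. Added here are the changes in zero-point energy and thermal enthalpy and the entropy term, which is minus the temperature times the change in entropy. A correction of +14.8 kcal/mol leads from 2.1 kcal/mol in electronic energy to 16.9 kcal/mol in free energy. The entropy term alone comes to +13.8 kcal/mol: at the saddle point two molecules move as one unit, and free motion has turned into vibration. 66 reactions counted for the class: a median correction of +15.2 kcal/mol, four in five between +14.0 kcal/mol and +16.2 kcal/mol; here it lies inside that range. What to try on a further reaction of the class: add 15.2 kcal/mol, allow a margin of 1.2 kcal/mol; at least four cases in five stayed inside that. For this reaction the sum is 17.3 kcal/mol, the computed barrier 16.9 kcal/mol: a gap of 0.4 kcal/mol, inside the margin.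

How often such an estimate holds was counted on some computed cases of the class; for further cases it may hold less often.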